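How high is the barrier when the morpholine ring of this flavanone carbamate moves out of its starting shape?

The drawing to read is a flavanone carbamate: `O=C1C[C@H](c2ccc(O)cc2)Oc2cc(OC(=O)[N:4]3[CH2:1][CH2:6][O:3][CH2:5][CH2:2]3)cc(O)c21`. The flavanone core carries a ketone, a ring hydroxyl group and, at its stereocentre, a hydroxyphenyl group. Its fused aryl ring also bears an oxygen that leads to the carbamate carbonyl, and the carbonyl carbon is bonded to N4. The moving part is the ring that N4 belongs to, read in order as C2-C5-O3-C6-C1-N4. Going round it, N4 is bonded to both C1 and C2, C1 to C6, C2 to C5, and O3 sits opposite N4, between C5 and C6. The step is a morpholine ring passing out of its chair. The ring begins as a chair and finishes as a twist-boat. OrbMol v2 (a neural network potential) provided both geometries and energies.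

The forecaster took the flavanone for a remote spectator, able to touch the ring's energy only through weak long-range electrostatics, and started from the saturated all-carbon ring of the same size. O3, it reasoned, removed hydrogen–hydrogen eclipsing around the C5-O3 and C6-O3 bonds, which softened the barrier a little, although the shorter bonds stiffened the ring somewhat. It then judged N4 almost planar, with its lone pair shared with the carbonyl, and concluded that the chair was already partly distorted at that corner and had less to pay on the way to the transition state. This flattening, it added, favoured a barrier in which N4 sat in the flattened segment. The same planarity pressed the carbamate against the equatorial hydrogens on C1 and C2, a contact that the twist-boat could ease a little. It took the carbamate's link with N4 to survive the whole motion with only slight twisting. It therefore placed both the barrier and the twist-boat a little below the all-carbon values.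

The calculation answers the opening question directly. The zero is the starting minimum, in gas-phase electronic energy, unless noted. The profile gives a barrier of 7.3 kcal/mol in electronic energy. The barrier belongs to a single starting conformer. The guess for the barrier in electronic energy, 9.8 kcal/mol, came out 2.5 kcal/mol too high. The thermal correction yields a free energy barrier of 7.4 kcal/mol at 298 K (Grimme's treatment of low modes).

The far end of the step follows the same accounting. The step ends 4.5 kcal/mol above its start in electronic energy. The guess of 5.4 kcal/mol for the end minus the start in electronic energy turned out 0.9 kcal/mol too high. In free energy at 298 K the end lies at 4.2 kcal/mol against the start. The same profile contains 2.8 kcal/mol in electronic energy for the reverse step. The potential imitates ωB97M-V/def2-TZVPD.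

Two geometric readings then follow the ring along its path. The ring's puckering amplitude is 0.55 Å in the chair, 0.59 Å in the transition state and 0.72 Å in the twist-boat. In the chair the sum of the three bond angles at N4 is about 355°, at the saddle point 360°, in the twist-boat about 360°. Other ways out of this chair, and the other chair, were not computed.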